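Here is the problem as it is set. Take the ring cleavage `C[C:2]1(C)[NH:4][CH:9](O)[C:1]1(C)C>>C[C:2](C)=[NH:4].C[C:1](C)=[CH:9]O`. How high is the barrier, and where does the transition state stand between the two sides? Give the answer in the following convention. Bond orders (Wiberg, IAO basis) and IAO charges are ours, at B3LYP-D3(BJ)/def2-SVP on the geometries of the RGD1 data set. The saddle point and the energies are that set's own: electronic energies at B3LYP-D3/TZVP in the gas phase, each side as the set optimised it, each molecule on its own. The set assigned the saddle point to this reaction with a trained classifier, and it reports no path followed from it at a DFT level.

Now look at the structures with me. The reactant `C[C:2]1(C)[NH:4][CH:9](O)[C:1]1(C)C` holds a four-membered ring made of C1, C2, N4 and C9. C9 carries the hydroxyl group, while C1 and C2 carry two methyl groups each. Which bonds must go? C2-C1 breaks and C9-N4 breaks. What remains? C2-N4 rises to a double bond in `CC(C)=N`, and C1-C9 rises to a double bond in `CC(C)=CO`. The reacting atoms form a ring of four atoms at the saddle point.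

What would you guess without a computer? The forecaster reasoned that the oxygen on C9 could support positive charge there, so it expected C9-N4 to be the more stretched of the two breaking bonds. The forecaster thought that C2-C1 would give way easily as well, though it expected a shorter stretch for that bond. For the height, the forecaster argued that opening a saturated four-membered ring should be costly, and it expected the oxygen lone pair and the four methyl groups to bring the cost down somewhat.

How do the two lengths come out? The optimised saddle point has C2-C1 at 2.09 Å and C9-N4 at 2.16 Å at the transition state. On the carbon-carbon distance: the forecast of 1.90 Å for C2-C1 came out 0.19 Å too short. The forecast of 2.30 Å for C9-N4 came out 0.14 Å too long, which counts as a hit. How far have the bond orders changed? You find that on average the two breaking bonds stand at 64% of their change in bond order, and the transition state is late.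

How high is the climb? The calculation gives a barrier of 72.6 kcal/mol above the reactant. Turning to that energy, the blind forecast of 55.0 kcal/mol for the barrier came out 17.6 kcal/mol too low. Between the two sides you have a reaction energy that comes to 9.1 kcal/mol. The back reaction meets a 63.5 kcal/mol reverse barrier above the separate products.

In short: a barrier of 72.6 kcal/mol above the reactant at B3LYP-D3/TZVP; a late transition state.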